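Which bonds change in the step `[H]/[N:7]=[C:8](\O)[N:6]=[C:3](N)N>>N[C:3]1(N)[N:6]=[C:8](O)[NH:7]1`, and how high is its barrier? The reactant is an open chain of four reacting atoms, N7, C8, N6 and C3, and it holds no ring and no formal charge. C3 stands at one end of this chain and carries two amino groups, so it has three nitrogen neighbours as drawn, N6 among them. N6 lies between C3 and C8 and bears neither hydrogen nor any other group. C8 carries a hydroxyl group beside its two nitrogen neighbours, N6 and N7. N7 stands at the other end of the chain and bears one hydrogen. Two double bonds are drawn in the chain, C3-N6 and C8-N7, with the single bond C8-N6 between them.

The steps of its class are taken from two public data sets and computed anew: those in which the same pattern of bonds between the same elements forms, breaks and changes in order.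

The step joins the two ends of the chain, N7 and C3. C3-N7 forms, and it is the only bond that forms; no bond breaks. C3-N6 drops to a single bond. C8-N6 rises to a double bond. C8-N7 drops to a single bond. The two amino groups on C3, the hydroxyl group on C8 and the hydrogen on N7 keep their bonds. At the transition state C3, N6, C8 and N7 form a ring of four atoms.

The product holds a new four-membered ring, closed by C3-N7. In it C3 bears four single bonds, to its two amino groups, N6 and N7, and the one double bond of the ring joins N6 and C8, with the hydroxyl group on C8 and the hydrogen on N7.

The geometries come from B3LYP-D3(BJ)/def2-SVP; the barriers, electronic energies in the gas phase, count from the minimum at the reactant end of the path. This step's barrier is 46.2 kcal/mol at B3LYP/def2-SVP and 46.4 kcal/mol at B3LYP-D3(BJ)/def2-SVP: it moves by +0.2 kcal/mol. The 33 steps of its class computed alike show -0.2 kcal/mol in the median for that change, eight of ten between -0.5 kcal/mol and +0.1 kcal/mol: this step lies over the upper end of that span. A small median move, -0.2 kcal/mol: what counts on a next step of this class computed alike is the allowance, 0.3 kcal/mol around the barrier at B3LYP/def2-SVP with the median added: it held in eight of ten or more of these steps. On this step itself 46.2 kcal/mol with the median added gives 46.0 kcal/mol, 0.4 kcal/mol from the 46.4 kcal/mol at B3LYP-D3(BJ)/def2-SVP: outside that allowance; taken as it is, the barrier at B3LYP/def2-SVP misses that at B3LYP-D3(BJ)/def2-SVP by 0.2 kcal/mol; this step is one of the 33 steps counted.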